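`C[CH:7]1[O:5]N[C:9](=O)[CH:1]1N`

Student: What does it do to this ring fragmentation if the hydrogen on C1 is replaced by an amino group?

Tutor: Begin with the drawn structures. The amino member starts from `C[CH:7]1[O:5]N[C:9](=O)[CH:1]1N`, the hydrogen member from `C[CH:7]1[O:5]N[C:9](=O)[CH2:1]1`. Each is a ring of five atoms. C7 bears a methyl group and is joined to O5 and to C1. C9 is the carbonyl carbon, joined to C1 and to the ring nitrogen, which in turn is joined to O5. In the fragmentation C1-C9 breaks, C7-O5 breaks and C9-O5 forms, which gives the small ring `O=C1NO1`, while C7-C1 rises to a double bond. For the amino member the whole step reads `C[CH:7]1[O:5]N[C:9](=O)[CH:1]1N>>C/[CH:7]=[CH:1]/N.O=[C:9]1N[O:5]1`. The varied group sits directly on C1, an atom that gives up one bond.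

From the structures alone, the forecaster reasoned that C1 would take on partial positive charge as its bond to the carbonyl carbon stretches. It reasoned that the nitrogen lone pair should donate into C1 and should also begin to conjugate with the emerging double bond. The forecaster expected both effects to work in one direction, and it expected the hydrogen member to have no such help. The amino member would therefore have the lower barrier, by a clear margin.

For the energies, what follows is electronic energy at ωB97M-V/def2-TZVP on geometries from B3LYP-D3(BJ)/def2-SVP in the gas phase wherever nothing else is named, with each barrier counted from the minimum at the reactant end of the path. On the order of the two barriers, the blind forecast that the amino member would have the lower barrier holds: the barrier in electronic energy above the minimum at the reactant end of the path at ωB97M-V/def2-TZVP//B3LYP-D3(BJ)/def2-SVP in the gas phase for the amino member, 82.4 kcal/mol, is lower than that for the hydrogen member, 83.9 kcal/mol. Put as a difference, the barrier in electronic energy above the minimum at the reactant end of the path at ωB97M-V/def2-TZVP//B3LYP-D3(BJ)/def2-SVP in the gas phase of the amino member lies 1.5 kcal/mol below that of the hydrogen member. The blind forecast of 6.0 kcal/mol for the gap by which the amino member would lie below the other, both barriers taken in electronic energy above the minimum at the reactant end of the path at ωB97M-V/def2-TZVP//B3LYP-D3(BJ)/def2-SVP in the gas phase, came out 4.5 kcal/mol too large.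

Now look at each transition state, where the reacting atoms form a ring of four atoms. A word on terms: by bond order is meant the Wiberg bond order in the IAO basis, by charge the IAO charge, at B3LYP-D3(BJ)/def2-SVP. The group stands on C1. The charge there comes next: the charge on C1 at the transition state of the hydrogen member, -0.33 e, is more negative than that at the transition state of the amino member, -0.06 e. Both values are negative, so the guess of partial positive charge on C1 does not hold for its net charge at either transition state. At the neighbouring carbonyl carbon, the charge on C9 at the transition state of the hydrogen member, 0.54 e, is more positive than that at the transition state of the amino member, 0.51 e. For the closing bond, the share of its change in bond order that C9-O5 has made at the transition state of the hydrogen member, 62%, is larger than that at the transition state of the amino member, 55%. Elsewhere, the two members are about the same in the share of its change in bond order that C1-C9 has made, the share of its change in bond order that C7-O5 has made, the charge on C7 and the charge on O5, all at the transition state. Within the amino member, C7-O5 is further along than C9-O5 at the transition state of the amino member, and at the transition state of the amino member, C7-O5 is further along than C1-C9. Within the hydrogen member, C9-O5 is further along than C1-C9 at the transition state of the hydrogen member, and C7-O5 is further along than C1-C9 at the transition state of the hydrogen member. As to where the step ends, the reaction energy in electronic energy between the minima at the two ends of the path at ωB97M-V/def2-TZVP//B3LYP-D3(BJ)/def2-SVP in the gas phase for the hydrogen member, 46.5 kcal/mol, is higher than that for the amino member, 42.3 kcal/mol.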